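Look at what has to happen in `C[S@:2](=O)[O:7][CH2:3][CH:5]=[CH2:1]>>C[S@@:2](=O)([CH2:1][CH:5]=[CH2:3])=[O:7]`: a new bond C1-S2 forms, and the old bond C3-O7 breaks. Let's read the left side together. S2 carries a methyl group, a double-bonded oxygen and O7, and O7 holds the three-carbon chain at C3. C5 stands in the middle of that chain, and C1 is its methylene end, joined to C5 by the double bond. What changes along the chain? On the right, C1-C5 drops to a single bond and C5-C3 rises to a double bond, while O7-S2 rises to a double bond. S2 keeps its methyl group and its other oxygen. As drawn, from left to right, this step is a [2,3] rearrangement of an allyl sulfinate to an allyl sulfone. Now count the reacting atoms at the saddle point: S2, O7, C3, C5 and C1 make a ring of five atoms.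

The saddle point and the minima on both sides were optimised at B3LYP-D3(BJ)/def2-SVP, and every other level you meet today is a single point on those geometries. That leaves you three questions. How high is the barrier at each level? What is the reaction energy at each? And how far does each barrier lie from the one at the geometry's own level?

Take the barrier. The level is B3LYP-D3(BJ)/def2-SVP in the gas phase and the energies are given in electronic energy, unless something else is named; a barrier is counted from the reactant at its lowest located minimum. For this rearrangement the calculation finds a barrier in electronic energy above the reactant at its lowest located minimum at B3LYP-D3(BJ)/def2-SVP in the gas phase that comes to 35.6 kcal/mol. What does the next single point say? You get a barrier in electronic energy above the reactant at its lowest located minimum at PBE0-D3(BJ)/def2-SVP//B3LYP-D3(BJ)/def2-SVP in the gas phase that comes to 37.1 kcal/mol. Another level, on the same structures, brings a barrier in electronic energy above the reactant at its lowest located minimum at ωB97X-D/def2-SVP//B3LYP-D3(BJ)/def2-SVP in the gas phase that comes to 42.1 kcal/mol. And the last of them? Here the step has a barrier in electronic energy above the reactant at its lowest located minimum at ωB97M-V/def2-TZVP//B3LYP-D3(BJ)/def2-SVP in the gas phase that comes to 36.1 kcal/mol.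

Now leave the saddle point and compare the two ends of the step, in the same order. You start with a reaction energy of 2.5 kcal/mol in electronic energy between the separate, relaxed molecules of the two sides at B3LYP-D3(BJ)/def2-SVP in the gas phase. Next stands a reaction energy of -1.6 kcal/mol in electronic energy between the separate, relaxed molecules of the two sides at PBE0-D3(BJ)/def2-SVP//B3LYP-D3(BJ)/def2-SVP in the gas phase. The third entry is a reaction energy of 0.1 kcal/mol in electronic energy between the separate, relaxed molecules of the two sides at ωB97X-D/def2-SVP//B3LYP-D3(BJ)/def2-SVP in the gas phase. The fourth is a reaction energy of -12.7 kcal/mol in electronic energy between the separate, relaxed molecules of the two sides at ωB97M-V/def2-TZVP//B3LYP-D3(BJ)/def2-SVP in the gas phase.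

Back to the barrier, then, for your third question, with each level set against the geometry's own. Going from B3LYP-D3(BJ)/def2-SVP to PBE0-D3(BJ)/def2-SVP//B3LYP-D3(BJ)/def2-SVP, in electronic energy in the gas phase, raises the barrier, counted from the reactant at its lowest located minimum, by 1.5 kcal/mol. What of the next one? Going from B3LYP-D3(BJ)/def2-SVP to ωB97X-D/def2-SVP//B3LYP-D3(BJ)/def2-SVP, in electronic energy in the gas phase, raises the barrier, counted from the reactant at its lowest located minimum, by 6.5 kcal/mol. And the last one? Going from B3LYP-D3(BJ)/def2-SVP to ωB97M-V/def2-TZVP//B3LYP-D3(BJ)/def2-SVP, in electronic energy in the gas phase, moves the barrier, counted from the reactant at its lowest located minimum, by 0.5 kcal/mol, which counts as about the same.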